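The forecaster had the drawn structures and the bonds that change in front of it, and it had no number of the calculation. The drawn step is `N(c1ncc(c(n1)Nc1ccccc1C)Cl)c1ncc[c:6]([Cl:2])c1.Fc1cc[c:9]([O-:4])cc1>>Cc1ccccc1Nc1nc(ncc1Cl)Nc1c[c:6]([O:4][c:9]2ccc(cc2)F)ccn1.[Cl-:2]`. The drawing shows an attack of an anion at an aromatic carbon that bears a halogen.

What differs between the two sides of the drawing? The substrate joins a pyridine ring through an amine nitrogen to a pyrimidine ring. That pyrimidine carries its own chlorine and a second amine nitrogen bearing a methyl-substituted phenyl ring. On the pyridine ring, C6 carries Cl2. In the 4-fluorophenoxide the negative charge is drawn on O4, which is bonded to C9. In the product O4 is bonded to both C6 and C9, and Cl2 stands alone as chloride. One bond forms, C6-O4, and one breaks, C6-Cl2.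

How high should the barrier be? The forecaster reasoned that the bare phenoxide would sit on the amino hydrogens of the substrate in the gas phase. It reasoned that reaching C6 would give up much of this binding, and that the loss would add directly to the barrier. The forecaster judged phenoxide a weak nucleophile, and it thought the fluorine would change little. The forecaster expected the ring nitrogen para to C6 to take up the negative charge on addition. It judged this the main activation, but it thought one nitrogen only modest help. The forecaster concluded that these costs should show in the barrier even in the gas phase.

What should the two changing bonds look like at the transition state? The forecaster argued that chloride should leave easily. It expected any addition intermediate to be shallow or absent. It pictured one transition state with C6-Cl2 moderately stretched from its length in the reactant. C6-O4 should be clearly longer there than in the finished aryl ether.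

How high is the barrier in the calculation? Energies and coordinates were taken from a neural network potential named OrbMol v2. Counting starts at the partners' complex, in gas-phase electronic energy. This step carries a 17.1 kcal/mol barrier. The blind forecast of 26.0 kcal/mol for the barrier proved 8.9 kcal/mol too high. For the whole step there is a -31.1 kcal/mol reaction energy, from start to end of the path, the products staying together as one complex. The barrier counts from one arrangement and conformer of the partners, and a lower one is not ruled out.

Which way has charge moved between the partners? Wiberg bond orders and charges are from GFN2-xTB. In the calculation, the substrate has taken up electron density at the saddle point, and the 4-fluorophenoxide has given up electron density at the saddle point.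

How far have the bonds changed? The saddle point shows C6-O4 with a bond order of 0.45 in the transition structure, C6-Cl2 with a bond order of 0.88 and C9-O4 with a bond order of 1.21.

What of the new carbon-oxygen bond? The product has C6-O4 of length 1.36 Å at the product end of the path. The saddle point has a C6-O4 length of 1.80 Å at the saddle point. The forecast of 1.90 Å for C6-O4 proved 0.10 Å too long.

And the carbon-chlorine bond? The reactant has C6-Cl2 of length 1.74 Å at the start of the path. The saddle point has a C6-Cl2 length of 1.80 Å at the transition state. The forecast of 2.12 Å for C6-Cl2 turned out 0.32 Å too long. The potential mimics ωB97M-V with def2-TZVPD. The energy of the saddle point was lowered by three tenths of a kcal/mol, a shift fitted to DFT on steps of this kind.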